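`C[Si](C)(C)O[C:9]([CH:3]=[CH2:7])=[CH2:4].FC(F)[CH:6]=[O:8]`

Notes to self, on one saddle point and the several barriers it carries. C9 bears the oxygen with the trimethylsilyl group, and it has two carbon neighbours in the reacting frame: the methylene end C4, double-bonded to it, and C3, which is double-bonded in turn to the terminal carbon C7. On the other partner, the aldehyde carbon C6 bears the difluoromethyl group and is double-bonded to O8.

The step as drawn: `C[Si](C)(C)O[C:9]([CH:3]=[CH2:7])=[CH2:4].FC(F)[CH:6]=[O:8]>>C[Si](C)(C)O[C:9]1=[CH:3][CH2:7][O:8][C@@H:6](C(F)F)[CH2:4]1`.

The step drawn here, read from left to right, is a hetero-Diels-Alder reaction of a diene with a heterodienophile.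

Reading the two sides against each other, two bonds form: C4-C6 and C7-O8. C9-C3 rises to a double bond, while C4-C9, C3-C7 and C6-O8 each drop to a single bond. The drawn product is a six-membered ring with O8 in it. In the calculation the transition state is exo, with difluoromethyl as the reference group, and its reacting atoms form a ring of six.

So, what is open? How high is this saddle point? How far does that figure move from one kind of energy to the next? And where does the step end up?

Unless something else is named, barriers are counted from the separated molecules and given in electronic energy, in the gas phase, at ωB97M-V/def2-TZVP//B3LYP-D3(BJ)/def2-SVP. Starting from the bare electronic energy, the calculation arrives at a barrier that comes to 14.2 kcal/mol in electronic energy above the separated molecules at ωB97M-V/def2-TZVP//B3LYP-D3(BJ)/def2-SVP in the gas phase. Zero-point energy is the next switch, and the same saddle point then carries a barrier that comes to 16.5 kcal/mol in electronic energy with zero-point energy above the separated molecules at ωB97M-V/def2-TZVP//B3LYP-D3(BJ)/def2-SVP in the gas phase. Enthalpy comes after that, with a barrier that comes to 15.5 kcal/mol in enthalpy above the separated molecules at ωB97M-V/def2-TZVP//B3LYP-D3(BJ)/def2-SVP in the gas phase.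

The free energy of activation is the free-energy difference between the transition state and the separated reactants at a given temperature and standard state, the quantity that transition state theory puts into the rate constant.

In its harmonic form, this step has a barrier that comes to 31.1 kcal/mol in free energy (harmonic, 1 atm) above the separated molecules at ωB97M-V/def2-TZVP//B3LYP-D3(BJ)/def2-SVP in the gas phase. The treatment of low modes is the next switch, and Grimme's version brings a barrier that comes to 31.2 kcal/mol in free energy (low modes after Grimme, 1 atm) above the separated molecules at ωB97M-V/def2-TZVP//B3LYP-D3(BJ)/def2-SVP in the gas phase. Then the standard state changes. The harmonic treatment now comes out with a barrier that comes to 29.2 kcal/mol in free energy (harmonic, 1 M) above the separated molecules at ωB97M-V/def2-TZVP//B3LYP-D3(BJ)/def2-SVP in the gas phase. With the low modes after Grimme, the same standard state brings a barrier that comes to 29.3 kcal/mol in free energy (low modes after Grimme, 1 M) above the separated molecules at ωB97M-V/def2-TZVP//B3LYP-D3(BJ)/def2-SVP in the gas phase.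

The same switches can also be read as shifts on the energies of the geometry calculation. The barrier, counted from the separated molecules, rises by 1.3 kcal/mol when enthalpy takes the place of electronic energy at B3LYP-D3(BJ)/def2-SVP in the gas phase. The barrier, counted from the separated molecules, rises by 15.0 kcal/mol when free energy (harmonic, 1 M) takes the place of electronic energy at B3LYP-D3(BJ)/def2-SVP in the gas phase.

Where does the step lead?

The step has a reaction energy that comes to -31.7 kcal/mol in electronic energy between the minima at the two ends of the path at ωB97M-V/def2-TZVP//B3LYP-D3(BJ)/def2-SVP in the gas phase.

It also shows a reaction energy that comes to -28.7 kcal/mol in electronic energy between the minima at the two ends of the path at B3LYP-D3(BJ)/def2-SVP in the gas phase.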